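Start with the ring of five atoms in which the bonds change, and find it for yourself in the reaction as drawn: `C=C/[CH:3]=[N+:1](\C)[CH2-:5].C[Se][CH:2]=[CH2:9]>>C=C[C@@H:3]1[N:1](C)[CH2:5][C@@H:2]([Se]C)[CH2:9]1`. As drawn, from left to right, this step is a 1,3-dipolar cycloaddition of an azomethine ylide to an alkene.

What stands on the left? You have two molecules. The first is the ylide, `C=C/[CH:3]=[N+:1](\C)[CH2-:5]`, an open chain running through C3, N1 and C5. C3 and N1 share a double bond, N1 carries the formal positive charge, and C5, a methylene end, carries the formal negative charge. The second is the alkene, `C[Se][CH:2]=[CH2:9]`, in which C2 and C9 share the double bond.

What sits at these atoms? C3 bears a vinyl group, N1 bears a methyl group, C2 bears a methylseleno group, and C9 is a methylene end.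

And what stands on the right? You have one molecule, `C=C[C@@H:3]1[N:1](C)[CH2:5][C@@H:2]([Se]C)[CH2:9]1`, with a saturated ring of one nitrogen and four carbons, and neither formal charge remains on N1 or C5.

Which bonds are new? C3-C9 forms, and C5-C2 forms. Which bonds are gone? As drawn, no bond between two atoms is lost outright, but one bond of each double bond is: C3-N1 drops to a single bond, and C9-C2 drops to a single bond. C3 and C2 are stereocentres on the right, each drawn with a defined configuration.

Throughout this class two molecules become one; each reaction energy is the difference between the separate, relaxed molecules of the two sides: what the product side has, less what the reactant side has; energies, geometries and harmonic frequencies alike come from B3LYP-D3(BJ)/def2-SVP, gas phase; free energies are for ideal gases at 298.15 K, each species at 1 atm. This step has an electronic reaction energy of -60.0 kcal/mol; in free energy it stands at -42.2 kcal/mol: a correction of +17.8 kcal/mol. The entropy term alone comes to +13.9 kcal/mol: the product is one molecule where two moved and turned freely, and that motion is now vibration; the remaining +3.9 kcal/mol of the correction comes from zero-point energy and thermal enthalpy. Class aside, over 22,021 computed steps in which two molecules become one, none larger than 28 non-hydrogen atoms, the median correction is +18.1 kcal/mol, four in five from +16.1 kcal/mol to +19.7 kcal/mol; so a step of no known class is estimated by its electronic reaction energy plus 18.1 kcal/mol, with 2.0 kcal/mol as the margin. The margin is too narrow for some kinds of joining, though, whose correction is only about 15 kcal/mol. Narrowed to this class (449 counted steps) the median correction is +18.7 kcal/mol and four in five fall between +17.6 kcal/mol and +19.7 kcal/mol; this step lies inside that range. To estimate the reaction energy in free energy of a further step of this class, add 18.7 kcal/mol to its electronic reaction energy and allow 1.1 kcal/mol, as far as that range reaches from the median; the margins told here describe the correction's spread, not the reaction energy's accuracy. This step by the coarser rule: -41.9 kcal/mol, against -42.2 kcal/mol from the calculation, a gap of 0.3 kcal/mol, inside that rule's margin of 2.0 kcal/mol. With the class's median instead, -60.0 kcal/mol plus 18.7 kcal/mol makes -41.3 kcal/mol, 0.9 kcal/mol away from the computed -42.2 kcal/mol, inside the class's margin of 1.1 kcal/mol; on this step the rule by the count of molecules is the closer of the two. On the same geometries the more reliable ωB97M-V/def2-TZVP gives this step an electronic reaction energy of -69.4 kcal/mol.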